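Two groups sit on the reacting carbons of `COC[C:2]1=[CH:6][CH2:7][N:5]=[N:4][C@H:1]1C>>COC/[C:2]([CH:6]=[CH2:7])=[CH:1]/C.[N:5]#[N:4]`: a methyl group on C1 and a methoxymethyl group on C2. The step drawn here, read from left to right, is a retro-Diels-Alder loss of dinitrogen from a 3,6-dihydropyridazine to a diene.

The reactant `COC[C:2]1=[CH:6][CH2:7][N:5]=[N:4][C@H:1]1C` is a six-membered ring of four carbons and two nitrogens, with N4 bonded to C1 and N5 bonded to C7. Its nitrogens share the double bond N4-N5, and its one carbon-carbon double bond is C2-C6. C1 carries one hydrogen and is a stereocentre as drawn, and C7 is a methylene carbon.

The product side holds two separate molecules: dinitrogen, `[N:5]#[N:4]`, and the open-chain diene `[CH2:7]=[CH:6]/[C:2](=[CH:1]\C)COC`. Two bonds break, C7-N5 and C1-N4, and these take both nitrogens out of the ring as one molecule. No new bond joins two atoms that were unconnected in the reactant. The changes among the remaining bonds are changes of bond type. C7-C6 rises to a double bond, and C2-C1 rises to a double bond. C6-C2 drops to a single bond. N4-N5 rises to a triple bond. In the diene, C1 is no stereocentre, and the C2-C1 double bond is drawn with the methyl group on C1 trans to the methoxymethyl group on C2.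

In this class one molecule becomes two; the level is B3LYP-D3(BJ)/def2-SVP in the gas phase, for geometries and harmonic frequencies too; a reaction energy here is the product side's energy less the reactant side's, taken between the separate, relaxed molecules of the two sides. In electronic energy the reaction energy is -30.3 kcal/mol, with zero-point energy -34.7 kcal/mol: this step's correction comes to -4.4 kcal/mol. Every vibration keeps some energy even at absolute zero, its zero-point energy; one molecule ends as two, so some vibrations have turned into free motion, and the product side holds less zero-point energy. Leaving the class aside and counting all 8,144 computed steps in which one molecule becomes two, none larger than 24 non-hydrogen atoms, the median correction is -3.8 kcal/mol, four in five from -5.0 kcal/mol to -2.4 kcal/mol; where no class is known, take 3.8 kcal/mol off the electronic reaction energy and keep a margin of 1.4 kcal/mol. In this one class 345 steps are counted: median correction -4.0 kcal/mol, four fifths of them between -4.3 kcal/mol and -3.7 kcal/mol; the step told here stands under that range. For a further step of the class: take 4.0 kcal/mol off its electronic reaction energy to obtain the one with zero-point energy; margin 0.3 kcal/mol (how far that range reaches from its median); neither margin says how accurate a reaction energy is at this level: each measures the spread of the correction. Worked on this step, the rule by the count of molecules gives -34.1 kcal/mol; computed: -34.7 kcal/mol; 0.6 kcal/mol apart, inside the count's margin of 1.4 kcal/mol. The class's rule yields -30.3 kcal/mol less 4.0 kcal/mol, that is -34.3 kcal/mol, and leaves 0.4 kcal/mol to the computed -34.7 kcal/mol: outside the class's margin of 0.3 kcal/mol; the nearer estimate is the class's.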